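Look at the reactant `[CH2:6]=[CH:7][C@H:4]([O:5][C:8]#[N:9])[Si](OC)(OC)OC` and read what sits where. C4 carries the trimethoxysilyl group, the cyanate oxygen O5 and the vinyl group made of C7 and C6. O5 is joined to C8, and C8 is triply bonded to N9. Now look at the product `CO[Si](/[CH:4]=[CH:7]\[CH2:6][N:9]=[C:8]=[O:5])(OC)OC`. What has to happen between the two drawings? N9-C6 forms and O5-C4 breaks. C4-C7 and O5-C8 rise to double bonds, C7-C6 drops to a single bond, and C8-N9 drops to a double bond. The cyanate group ends as an isocyanate group bound through N9. At the transition state the reacting atoms form a ring of six atoms.

What would you say about the energies from the drawings alone? The forecaster reasoned that a cyclic shift over six atoms needs no charge separation. It reasoned that the carbon-oxygen bond of a cyanate is weak and that the isocyanate is the more stable group, so the step should run strongly downhill. The forecaster thought that the cis alkene would force the silyl group into a pseudoaxial place in a chair-like ring. That demand should push the barrier up against an unsubstituted allyl cyanate, and the cis product should give back somewhat less energy than the parent case.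

Before any energy, you need the convention: unless something else is named, an energy here is an electronic energy at ωB97M-V/def2-TZVP on geometries from B3LYP-D3(BJ)/def2-SVP in the gas phase, and a barrier is counted from the reactant at its lowest located minimum. How high is the climb? On that convention the saddle point stands for a barrier of 14.8 kcal/mol in electronic energy above the reactant at its lowest located minimum at ωB97M-V/def2-TZVP//B3LYP-D3(BJ)/def2-SVP in the gas phase. On the height of the climb, the blind forecast of 23.0 kcal/mol for the barrier in electronic energy above the reactant at its lowest located minimum at ωB97M-V/def2-TZVP//B3LYP-D3(BJ)/def2-SVP in the gas phase lies 8.2 kcal/mol over the calculated value. From where else can you count? Counting from the other starting point, you get a barrier of 14.8 kcal/mol in electronic energy above the minimum at the reactant end of the path at ωB97M-V/def2-TZVP//B3LYP-D3(BJ)/def2-SVP in the gas phase.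

Where does the step end? The calculation finds a reaction energy of -30.7 kcal/mol in electronic energy between the separate, relaxed molecules of the two sides at ωB97M-V/def2-TZVP//B3LYP-D3(BJ)/def2-SVP in the gas phase. The blind forecast of -24.0 kcal/mol for the reaction energy in electronic energy between the separate, relaxed molecules of the two sides at ωB97M-V/def2-TZVP//B3LYP-D3(BJ)/def2-SVP in the gas phase lies 6.7 kcal/mol over the calculated value.

What do other levels make of the same saddle point? Side by side: keeping the structures of the saddle point and of the minima on both sides as B3LYP-D3(BJ)/def2-SVP gave them, the barrier in electronic energy above the reactant at its lowest located minimum in the gas phase is 10.2 kcal/mol at B3LYP-D3(BJ)/def2-SVP, 17.5 kcal/mol at M06-2X/6-31G(d), 17.0 kcal/mol at M06-2X/def2-TZVP, 12.0 kcal/mol at PBE0-D3(BJ)/def2-TZVP and 14.8 kcal/mol at ωB97M-V/def2-TZVP. Now take the shifts one at a time, and you see that going from B3LYP-D3(BJ)/def2-SVP to PBE0-D3(BJ)/def2-TZVP//B3LYP-D3(BJ)/def2-SVP, in electronic energy in the gas phase, raises the barrier, counted from the reactant at its lowest located minimum, by 1.8 kcal/mol. Next, going from B3LYP-D3(BJ)/def2-SVP to M06-2X/def2-TZVP//B3LYP-D3(BJ)/def2-SVP, in electronic energy in the gas phase, raises the barrier, counted from the reactant at its lowest located minimum, by 6.8 kcal/mol. With the remaining level, going from B3LYP-D3(BJ)/def2-SVP to M06-2X/6-31G(d)//B3LYP-D3(BJ)/def2-SVP, in electronic energy in the gas phase, raises the barrier, counted from the reactant at its lowest located minimum, by 7.3 kcal/mol.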